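Student: In `O=C1N2CCCC[C@@H]2C(N1CC[N:4]1CCN(CC1)c1ccccc1)=O.C=C[CH2:3][Br:9]>>C1(=O)N(CC[N+:4]2(CCN(c3ccccc3)CC2)[CH2:3]C=C)C([C@@H]2N1CCCC2)=O.[Br-:9]`, what has to change at N4 and C3, and how high does the barrier lie?

Tutor: Let us begin with the neighbours of the reacting atoms. N4 is a ring nitrogen of the substrate and carries three carbons and no hydrogen: two belong to its ring, and the third begins a two-carbon chain. That chain runs to a nitrogen flanked by two carbonyl groups. The other nitrogen in the ring of N4 bears a phenyl group. In the allyl bromide, C3 is a methylene carbon bonded to Br9 and to a vinyl group.

Now compare the two sides. N4-C3 forms and C3-Br9 breaks, so N4 bears four carbons and a positive charge in the product, and Br9 appears as bromide. As drawn, the step is a substitution of halide by a tertiary amine.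

What length does the carbon-bromine bond have in the allyl bromide? The computed structure has a C3-Br9 length of 1.97 Å at the path's reactant end. What do the two bonds look like at the transition state, and how close to a straight line do the three atoms stand? Its geometry has 1.96 Å for N4-C3 and 2.61 Å for C3-Br9 in the transition structure, along with N4-C3-Br9 at 166° at the saddle point.

A word on the scale for the next figures: bond orders (Wiberg) and charges were computed with GFN2-xTB. How far has each bond changed at the transition state? The transition state carries an N4-C3 bond order of 0.38 in the transition structure and a C3-Br9 bond order of 0.42. Which partner gives charge, and which receives it? The substrate has given up charge at the transition state, and the allyl bromide has taken up charge at the transition state.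

What length does the new bond have on the other side? The computed structure shows N4-C3 at 1.52 Å at the path's end.

That leaves your second question. For the energy, counting starts at the isolated molecules, with gas-phase electronic energy, unless noted. Geometries and energies come from OrbMol v2, which is a neural network potential. How high is the climb? The computation gives a barrier that comes to 23.3 kcal/mol. The path was traced from one starting conformer. The potential aims to copy ωB97M-V/def2-TZVPD.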